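Let us start with what is drawn on the board. The reactant is `C[Si](C)(C)[C@H:4]([CH2:9][CH:6]=[CH2:3])[CH:2]=[CH2:8]`. C4 is the saturated carbon in the middle: it carries the trimethylsilyl group, one hydrogen, the vinyl group made of C2 and C8, and the methylene C9. C9 leads on to the second alkene, made of C6 and C3. That gives us two terminal alkenes joined through two saturated carbons, with silicon sitting on one of those two.

The product is `C[Si](C)(C)/[CH:4]=[CH:2]/[CH2:8][CH2:3][CH:6]=[CH2:9]`. Going from one drawing to the other, C3-C8 forms and C9-C4 breaks. C4-C2 rises to a double bond and C2-C8 drops to a single bond. On the other side C6-C9 rises to a double bond and C3-C6 drops to a single bond. The six carbons C4, C2, C8, C3, C6 and C9 make up the ring of reacting atoms, and the arrangement we follow is the chair. In the product the silyl group stands on an alkene carbon, C4.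

What would one say from the drawings alone? The forecaster expected all six bond changes to run coupled over a single saddle. The forecaster reasoned that silicon on C4 should weaken the bond that is lost there, so that breaking would run ahead of making. It thought that the new position of the silyl group on the alkene should release energy, and it concluded that the saddle would therefore come before the midpoint. The forecaster argued that this driving force and the help from silicon should bring the barrier under that of an unsubstituted diene of the same kind.

Now we walk the path, and we need conventions for that. For the energies, what follows is electronic energy at B3LYP-D3(BJ)/def2-SVP in the gas phase wherever nothing else is named, with each barrier counted from the minimum at the reactant end of the path. For the bonds, charges are IAO charges and bond orders are Wiberg bond orders in the IAO basis.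

Where on the stretch does the top lie? The calculation says that the transition state lies at 50% of the stretch of the path in which the bonds change. So that is the place to look at the two ends of the ring, the pair C3 and C8 on one side and the pair C9 and C4 on the other: 50% into the stretch of the path in which the bonds change, the electronic energy at B3LYP-D3(BJ)/def2-SVP in the gas phase stands at 30.6 kcal/mol above the minimum at the reactant end of the path; C3-C8 is 2.14 Å long (bond order 0.43), C9-C4 is 2.10 Å long (0.47).

On the position of the saddle, the blind forecast that the transition state would be early does not hold: judged by how far the bond changes have come, the transition state is central.

How high is the top? The calculation gives a barrier of 30.6 kcal/mol in electronic energy above the minimum at the reactant end of the path at B3LYP-D3(BJ)/def2-SVP in the gas phase. Beside it, on the same geometries, stands a barrier of 36.4 kcal/mol in electronic energy above the minimum at the reactant end of the path at ωB97M-V/def2-TZVP//B3LYP-D3(BJ)/def2-SVP in the gas phase. On the height, the blind forecast of 29.0 kcal/mol for the barrier in electronic energy above the minimum at the reactant end of the path at B3LYP-D3(BJ)/def2-SVP in the gas phase came out 1.6 kcal/mol too low, which counts as a hit.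

Next we ask how the two bonds share the stretch. The calculation finds that C9-C4 is half changed at 49% of the stretch of the path in which the bonds change, and that C3-C8 is half changed at 54% of that stretch. On the sequence, the blind forecast that C9-C4 would change before C3-C8 along the path stays open: the calculation does not settle it.

Then we go on to the product end and look at the same two pairs of atoms again, now with the chain of the product in mind: 97% into the stretch of the path in which the bonds change, the electronic energy at B3LYP-D3(BJ)/def2-SVP in the gas phase stands at 9.5 kcal/mol above the minimum at the reactant end of the path; C3-C8 is 1.59 Å long (bond order 0.94), C9-C4 is 2.58 Å long (0.06).

What remains is the course of the whole path, and there the blind forecast that the path would run in one stage holds: along the path the bonds change in one stage.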